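In `CC(=O)O/[C:6]([CH:2]=[CH2:5])=[CH:9]/[CH:7]=[C:3]=O>>CC(=O)O[C:6]1=[CH:2][CH2:5][C:3](=O)[CH:7]=[CH:9]1`, a ketene group ends the chain at C3 and a vinyl group ends it at C5, and an acetoxy group stands on C6, the carbon that carries the vinyl group. The step drawn here, read from left to right, is a six-electron ring closure of a dienylketene to a cyclohexa-2,4-dienone. The reactant is an open chain: its ketene carbon C3 bears the oxygen and no hydrogen, while the methylene end C5 bears two hydrogens. Between these two atoms run C7, C9, C6 and C2, with C9-C6 drawn double, which gives the chain a ketene double bond at one end, a vinyl double bond at the other and a third double bond in the middle. The product is a ketone whose ring has six carbon atoms and which carries the acetoxy group. One bond is new on the product side: C3-C5 forms and closes the ring. No bond breaks outright. Three double bonds of the reactant are gone: C3-C7, C9-C6 and C2-C5 each drop to a single bond. C7-C9 and C6-C2, drawn single in the reactant, each rise to a double bond. C3 becomes the carbonyl carbon of the ketone, and C5 becomes the ring methylene group, the one ring carbon with two hydrogens. Both reaction energies are differences between the reactant and the product, each at its lowest located minimum, product side less reactant side; the class is one in which one molecule becomes another; geometries, harmonic frequencies and energies are all computed at B3LYP-D3(BJ)/def2-SVP in the gas phase. The electronic reaction energy of this step, -25.7 kcal/mol, becomes -23.6 kcal/mol with zero-point energy: the correction amounts to +2.1 kcal/mol. Every vibration keeps some energy even at absolute zero, its zero-point energy; the number of molecules stays the same, so no free motion is traded for vibration: the correction comes from vibrations that have grown stiffer or softer. Across all classes, over 14,077 computed steps in which one molecule becomes another (none larger than 26 non-hydrogen atoms), the median correction is 0.0 kcal/mol, four in five from -0.9 kcal/mol to +1.8 kcal/mol; a step of an unknown class can go by its electronic reaction energy alone, give or take 1.8 kcal/mol. Within the class, over 127 counted steps, the correction has its median at +1.8 kcal/mol; +1.6 kcal/mol to +2.3 kcal/mol holds four of five; this step's own correction lies inside that range. Knowing the class sharpens the estimate: add 1.8 kcal/mol to the electronic reaction energy of a further step to reach the one with zero-point energy, margin 0.5 kcal/mol, that range's farthest reach from its median; it is the correction's spread that the margin measures: how accurate the reaction energy is at this level is another matter. Worked on this step, the rule by the count of molecules keeps -25.7 kcal/mol; computed: -23.6 kcal/mol; 2.1 kcal/mol apart, outside the count's margin of 1.8 kcal/mol. By the class's median, -25.7 kcal/mol plus 1.8 kcal/mol, the estimate for this step is -23.9 kcal/mol: a gap of 0.3 kcal/mol to the computed -23.6 kcal/mol, inside the class's margin of 0.5 kcal/mol; on this step the class's rule is the closer of the two.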